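The forecaster reasoned on seeing `c1cccc(S(=O)(=O)N[C@H]2[C@H]3[C@H](CCC2)CC[N:2](C)C3)c1.[CH2:5](C(=O)NC)[Cl:7]>>CNC(=O)[CH2:5][N@@+:2]1(C)CC[C@H]2CCC[C@@H](NS(=O)(=O)c3ccccc3)[C@@H]2C1.[Cl-:7]` that separating charge would be costly. As drawn, the step is an SN2 attack on an alkyl halide by a tertiary amine.

What can be read off the drawing? On the left, N2 is a neutral ring nitrogen bearing a methyl group, and C5 is the methylene carbon between the amide carbonyl and Cl7. On the right, N2 bears a positive charge and Cl7 stands alone as chloride. N2-C5 forms and C5-Cl7 breaks.

How high should the barrier be? The forecaster thought the amide carbonyl next to C5 would lower the cost through overlap with the breaking bond and through its electron-withdrawing effect. The amide hydrogen should lean toward the departing chloride, and the sulfonamide hydrogen might offer a second contact. Both were expected to stabilise the growing negative charge on Cl7. The forecaster judged that the methyl group and ring carbons at N2 would add cost at the transition state.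

How long should the two changing bonds be at the saddle point? The forecaster expected C5-Cl7 to be stretched beyond its normal length. It expected N2-C5 to remain clearly longer than the final bond. The groups at N2 were thought to keep this forming bond somewhat long.

Now the calculation. The origin of both geometries and energies is a neural network potential, OrbMol v2. For the energies, gas-phase free energy (Grimme's treatment of low modes, 1 atm and 298 K) is meant, measured from the complex of the two partners, where nothing else is named.

How large is the barrier? The computation returns a 25.1 kcal/mol barrier. The blind forecast of 23.0 kcal/mol for the barrier lies 2.1 kcal/mol under the calculated value. The path was traced from a single initial conformer.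

What does the transition state look like around C5? The computed structure has N2-C5-Cl7 at 170° at the saddle.

How far have the two bonds changed there? GFN2-xTB supplied charges and Wiberg bond orders. The structure shows an N2-C5 bond order of 0.36 in the transition structure beside a C5-Cl7 bond order of 0.51.

And the charge on the two partners? The substrate has given up charge at the transition state, and the chloroacetamide has taken up charge at the transition state.

What are the lengths of the breaking bond? The reactant has C5-Cl7 measuring 1.79 Å at the start of the path, and the transition state has a C5-Cl7 separation of 2.30 Å at the transition state. The guess of 2.32 Å for C5-Cl7 is 0.02 Å longer than the calculated value.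

And the forming bond? The product has N2-C5 measuring 1.51 Å at the product end of the path, and the transition state has N2-C5 measuring 2.03 Å in the transition state. The forecast of 2.03 Å for N2-C5 is exactly the calculated value. The potential imitates ωB97M-V with def2-TZVPD.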